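`N[C:3](N)=[N:8]O.N[C:7](N)=[N:9]O`

Four atoms make up the ring in which the bonds change at the saddle point: C3, N8, C7 and N9. The two reacting molecules have the same drawn structure, `NC(N)=NO`; each holds a carbon atom that carries two amino groups and is doubly bonded to a nitrogen atom bearing a hydroxyl group. In the labelled form, `N[C:3](N)=[N:8]O.N[C:7](N)=[N:9]O>>N[C:3]1(N)[N:8](O)[C:7](N)(N)[N:9]1O`, the two molecules meet head to tail. C7-N8 forms and N9-C3 forms, each joining the carbon atom of one molecule to the hydroxyl-bearing nitrogen atom of its partner. Within each molecule the original double bond is given up: C3-N8 drops to a single bond, and C7-N9 drops to a single bond. The product `NC1(N)N(O)C(N)(N)N1O` is drawn with single bonds throughout, and both hydroxyl groups and all four amino groups stay where they were.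

The stationary points of this step were optimised at B3LYP-D3(BJ)/def2-SVP, and every other level enters as a single point on those structures. Two questions are open. How high is the barrier at the geometry's own level? What do the other two levels make of the same saddle point?

On conventions, what follows is electronic energy at B3LYP-D3(BJ)/def2-SVP in the gas phase wherever nothing else is named, with each barrier counted from the separated molecules. For this ring closure, with the saddle point and the minima on both sides kept as optimised at B3LYP-D3(BJ)/def2-SVP, the barrier in electronic energy above the separated molecules in the gas phase comes to 42.3 kcal/mol at B3LYP-D3(BJ)/def2-SVP, 51.2 kcal/mol at M06-2X/def2-TZVP and 48.5 kcal/mol at ωB97M-V/def2-TZVP.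

The differences against the geometry's own level can then be set out one at a time. Taking the levels in the order just used, going from B3LYP-D3(BJ)/def2-SVP to M06-2X/def2-TZVP//B3LYP-D3(BJ)/def2-SVP, in electronic energy in the gas phase, raises the barrier, counted from the separated molecules, by 8.9 kcal/mol. For the remaining level, going from B3LYP-D3(BJ)/def2-SVP to ωB97M-V/def2-TZVP//B3LYP-D3(BJ)/def2-SVP, in electronic energy in the gas phase, raises the barrier, counted from the separated molecules, by 6.2 kcal/mol.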